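I start with what is drawn. `C=C/[CH:9]=[N+:1](/C)[O-:4].CC[C:3]#[CH:2]>>C=C[C@@H:9]1[N:1](C)[O:4][CH:2]=[C:3]1CC` C9 carries a vinyl group and one hydrogen, and it is double-bonded to N1. N1 carries a methyl group and O4. On the alkyne, C3 carries an ethyl group and C2 carries only its hydrogen. So C9 meets the alkyne carbon with the ethyl group, and O4 meets the terminal one. Two bonds form: C9-C3 and O4-C2. C9-N1 drops to a single bond, and C2-C3 drops from a triple to a double bond. As drawn, from left to right, this step is a 1,3-dipolar cycloaddition of a nitrone to an alkyne. At the saddle point the reacting atoms form a ring of five atoms.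

Now the geometries. The saddle point and the minima on both sides were optimised at B3LYP-D3(BJ)/def2-SVP in gas phase. Every other level is a single point on those geometries. How high is the barrier? How much energy does the step release? How far do these numbers differ from level to level?

I settle the convention now: unless the sentence names something else, read every energy as electronic energy at B3LYP-D3(BJ)/def2-SVP in the gas phase and every barrier as measured from the separated molecules. The calculation finds a barrier of 12.0 kcal/mol above the separated molecules, in electronic energy at B3LYP-D3(BJ)/def2-SVP in the gas phase. For the whole step I note a reaction energy that comes to -41.7 kcal/mol between the separate, relaxed molecules of the two sides, in electronic energy at B3LYP-D3(BJ)/def2-SVP in the gas phase.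

I change the basis set alone. What does B3LYP-D3(BJ)/def2-TZVP give? Computed, the step has a barrier of 17.0 kcal/mol above the separated molecules, in electronic energy at B3LYP-D3(BJ)/def2-TZVP//B3LYP-D3(BJ)/def2-SVP in the gas phase. Beside it stands a reaction energy that comes to -34.1 kcal/mol between the separate, relaxed molecules of the two sides, in electronic energy at B3LYP-D3(BJ)/def2-TZVP//B3LYP-D3(BJ)/def2-SVP in the gas phase. In electronic energy in the gas phase, the change from B3LYP-D3(BJ)/def2-SVP to B3LYP-D3(BJ)/def2-TZVP//B3LYP-D3(BJ)/def2-SVP raises the barrier, counted from the separated molecules, by 5.0 kcal/mol.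

I try another basis set. What does B3LYP-D3(BJ)/6-31G(d) give? Here I read a barrier of 11.1 kcal/mol above the separated molecules, in electronic energy at B3LYP-D3(BJ)/6-31G(d)//B3LYP-D3(BJ)/def2-SVP in the gas phase. For the whole step I have a reaction energy that comes to -43.3 kcal/mol between the separate, relaxed molecules of the two sides, in electronic energy at B3LYP-D3(BJ)/6-31G(d)//B3LYP-D3(BJ)/def2-SVP in the gas phase. In electronic energy in the gas phase, the change from B3LYP-D3(BJ)/def2-SVP to B3LYP-D3(BJ)/6-31G(d)//B3LYP-D3(BJ)/def2-SVP moves the barrier, counted from the separated molecules, by 0.9 kcal/mol: the two values count as about the same.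

On to B3LYP/6-31G(d). This time I get a barrier of 18.9 kcal/mol above the separated molecules, in electronic energy at B3LYP/6-31G(d)//B3LYP-D3(BJ)/def2-SVP in the gas phase. Next to it I write a reaction energy that comes to -36.1 kcal/mol between the separate, relaxed molecules of the two sides, in electronic energy at B3LYP/6-31G(d)//B3LYP-D3(BJ)/def2-SVP in the gas phase. In electronic energy in the gas phase, the change from B3LYP-D3(BJ)/def2-SVP to B3LYP/6-31G(d)//B3LYP-D3(BJ)/def2-SVP raises the barrier, counted from the separated molecules, by 6.9 kcal/mol.

Two levels remain, and I take them in turn. What about M06-2X/6-31G(d)? The step now shows a barrier of 12.6 kcal/mol above the separated molecules, in electronic energy at M06-2X/6-31G(d)//B3LYP-D3(BJ)/def2-SVP in the gas phase. With it comes a reaction energy that comes to -48.6 kcal/mol between the separate, relaxed molecules of the two sides, in electronic energy at M06-2X/6-31G(d)//B3LYP-D3(BJ)/def2-SVP in the gas phase. In electronic energy in the gas phase, the change from B3LYP-D3(BJ)/def2-SVP to M06-2X/6-31G(d)//B3LYP-D3(BJ)/def2-SVP moves the barrier, counted from the separated molecules, by 0.6 kcal/mol: the two values count as about the same.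

That leaves ωB97X-D/def2-SVP. My last barrier is a barrier of 14.0 kcal/mol above the separated molecules, in electronic energy at ωB97X-D/def2-SVP//B3LYP-D3(BJ)/def2-SVP in the gas phase. My last figure for the whole step is a reaction energy that comes to -48.2 kcal/mol between the separate, relaxed molecules of the two sides, in electronic energy at ωB97X-D/def2-SVP//B3LYP-D3(BJ)/def2-SVP in the gas phase. In electronic energy in the gas phase, the change from B3LYP-D3(BJ)/def2-SVP to ωB97X-D/def2-SVP//B3LYP-D3(BJ)/def2-SVP raises the barrier, counted from the separated molecules, by 2.0 kcal/mol.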